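`C[N+:4]([B-:3](F)(F)[CH2:8][C:1](C#N)=[CH2:5])=[CH2:7]`

How does this boron adduct turn into its product, and how high is the barrier on the way?

Let us begin with the bonds that have to be made and broken: C5-C7 forms and C8-B3 breaks. Here is the step as drawn, with the reacting atoms numbered: `C[N+:4]([B-:3](F)(F)[CH2:8][C:1](C#N)=[CH2:5])=[CH2:7]>>C[N:4]([B:3](F)F)[CH2:7][CH2:5][C:1](C#N)=[CH2:8]`.

Read the left side atom by atom. B3 carries two fluorines, the methylene carbon C8 and N4, and it bears the negative formal charge. N4 bears the positive formal charge; it carries a methyl group and is double-bonded to the methylene carbon C7. C8 is joined to C1, and C1 carries the cyano group and is double-bonded to the methylene carbon C5. So C5 and C7 are the two ends that meet, and C8 is the carbon that leaves boron.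

Now the right side. C7 is bonded to C5 and to N4. N4 keeps its methyl group and its bond to B3, which still carries both fluorines, and neither formal charge remains. C1 keeps the cyano group. C1-C8 rises to a double bond. C5-C1 drops to a single bond. N4-C7 drops to a single bond as well.

Walk through C5, C1, C8, B3, N4 and C7, and the new bond brings you back to C5: the reacting atoms form a ring of six atoms, and the transition state has the shape of a chair.

The step drawn here, read from left to right, is a transfer of the allyl group from boron to the imine carbon within the adduct of an allylborane with an imine, over a ring of six, giving an aminoborane.

To follow this along the path, we need two conventions. Here the level is B3LYP-D3(BJ)/def2-SVP in the gas phase, energies are told in electronic energy and a barrier is measured from the minimum at the reactant end of the path, save where something else is named. Also, bond orders are Wiberg bond orders in the IAO basis and charges are IAO charges.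

What stands between C5 and C7 at a point on the climb, and between C8 and B3? 24% into the stretch of the path in which the bonds change, the electronic energy at B3LYP-D3(BJ)/def2-SVP in the gas phase stands at 4.6 kcal/mol above the minimum at the reactant end of the path; C5-C7 is 2.41 Å long (bond order 0.17), C8-B3 is 1.70 Å long (0.74).

Where does the transition state lie on this stretch? 44% of the stretch of the path in which the bonds change lies before the transition state.

And how far have C5-C7 and C8-B3 come there? Early or late is judged here by the bond orders: on average the two forming and breaking bonds have come 38% of their way at the transition state (early under 40%, late over 60%), which makes it early; the place on the way, in per cent of the stretch, is a second measure.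

How high is that transition state? The calculation finds a barrier of 7.2 kcal/mol in electronic energy above the minimum at the reactant end of the path at B3LYP-D3(BJ)/def2-SVP in the gas phase. Beside it stands a barrier of 11.4 kcal/mol in electronic energy above the minimum at the reactant end of the path at ωB97M-V/def2-TZVP//B3LYP-D3(BJ)/def2-SVP in the gas phase.

The path has a single stage.

Now return once more to C5 and C7, and to C8 and B3. 97% into the stretch of the path in which the bonds change, the electronic energy at B3LYP-D3(BJ)/def2-SVP in the gas phase stands at 16.8 kcal/mol below the minimum at the reactant end of the path; C5-C7 is 1.57 Å long (bond order 0.96), C8-B3 is 2.46 Å long (0.08).

Note that the point at 97% of that stretch is not the path's end: its energy stands 6.6 kcal/mol above the minimum at the product end of the path. The step comes out with a -23.4 kcal/mol reaction energy in electronic energy between the minima at the two ends of the path at B3LYP-D3(BJ)/def2-SVP in the gas phase.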